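What does the step `C[C:3]#[N+:9][CH2-:4].C/[CH:5]=[CH:1]\OC(F)(F)F>>C[C:3]1=[N:9][CH2:4][C@H:5](C)[C@@H:1]1OC(F)(F)F` do to its atoms and bonds, and what does its barrier come to? As drawn, from left to right, this step is a 1,3-dipolar cycloaddition of a nitrile ylide to an alkene. In the nitrile ylide `[CH2-:4][N+:9]#[C:3]C`, C3 carries a methyl group and is joined by a triple bond to N9, which bears the formal positive charge; N9 is bonded in turn to C4, a methylene end with the formal negative charge. In the alkene `C/[CH:5]=[CH:1]\OC(F)(F)F`, C5 carries a methyl group and one hydrogen, while C1 carries one hydrogen and the oxygen of a trifluoromethoxy group; the methyl group and that oxygen are drawn cis across the double bond. Two bonds form: C3-C1 joins the methyl-bearing carbon of the ylide to the oxygen-bearing alkene carbon, and C4-C5 joins the methylene end to the methyl-bearing alkene carbon. C1-C5 drops to a single bond. The triple bond at C3 appears in the product `C[C:3]1=[N:9][CH2:4][C@H:5](C)[C@@H:1]1OC(F)(F)F` as a double bond to N9, and the formal charges are gone. The product has a five-membered ring of C3, N9, C4, C5 and C1, with C5 and C1 drawn as stereocentres. The structures are the gas-phase ones throughout, and a solvent model is laid on them in single-point calculations; the level is B3LYP-D3(BJ)/def2-SVP throughout, and the kind of energy is electronic; each barrier stands above the separated molecules. For this step a barrier of 5.0 kcal/mol in the gas phase stands beside one of 6.6 kcal/mol in a conductor-like polarizable continuum model of acetonitrile: a change of +1.6 kcal/mol. Across the 166 steps counted in this class, the same change of medium shifts the barrier by +1.8 kcal/mol in the median, and by +0.8 kcal/mol to +2.7 kcal/mol in eight of ten; this step belongs to those counted and lies within that span. With a further step of the class in view, the barrier in the conductor-like model of acetonitrile is estimated as the one in the gas phase plus 1.8 kcal/mol, plus or minus 1.0 kcal/mol, the span's greatest distance from the median; the margin is on the shift alone, not on how true the continuum model is; the margin of this class is larger than half of its median shift (1.0 kcal/mol against 1.8 kcal/mol): in eight of ten counted steps the barrier shifts the same way, by +0.8 kcal/mol at one end and +2.7 kcal/mol at the other. Worked through for this step, 5.0 kcal/mol plus 1.8 kcal/mol equals 6.8 kcal/mol, and the calculation in the conductor-like model of acetonitrile has 6.6 kcal/mol, so that 0.2 kcal/mol lies between the two, inside the margin; had nothing been added, 1.6 kcal/mol would lie between the two.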